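`C/[CH:7]=[O+:3]/[BH3-:9]`

H9-C7 has to form and B9-H9 has to break in the step `C/[CH:7]=[O+:3]/[BH3-:9]>>C[CH2:7][O:3][BH2:9]`. The starting molecule joins acetaldehyde to borane through a bond between O3 and B9, with the formal positive charge on O3 and the formal negative charge on B9. C7, the carbonyl carbon, is doubly bonded to O3 and bears one hydrogen and a methyl group, the one carbon group in the molecule. B9 bears three hydrogens, and H9 is one of them. O3 stands between C7 and B9, H9 moves from one neighbour of O3 to the other, and C7-O3 drops to a single bond in the same step. What is new in the neutral product is that both formal charges are gone, C7 carries two hydrogens beside its methyl group, and B9 carries two hydrogens.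

33 reactions that we have computed ourselves make up a card (the numbers of one class's reactions, counted together) of this reaction's class: each is, as drawn, a hydride shift from boron to carbon in the Lewis adduct of a borane and a carbonyl compound; without exception they start from the adduct of an aldehyde whose formyl group stands on a saturated carbon or an aromatic ring, or a ketone, and borane or dimethylborane, and have their barrier counted from that adduct, not from the free reactants. At ωB97M-V/def2-TZVP//B3LYP-D3(BJ)/def2-SVP in the gas phase, all energies are electronic; a barrier counts from the minimum at the reactant end of the path. 13.2 kcal/mol is the card's median barrier, and 10.3 kcal/mol to 14.2 kcal/mol holds eight of ten of its barriers. On its own members, one left out at a time, the card's estimate errs by 1.3 kcal/mol on the mean and stays within two kcal/mol for 82% of them. Left out in its turn, this reaction is given 13.0 kcal/mol. For this reaction the calculation gives a barrier of 14.1 kcal/mol. This reaction's barrier falls at the upper edge of the span of eight of ten of the card's barriers, within 0.1 kcal/mol of that end. The estimate came out 1.1 kcal/mol too low, a miss about as large as the card's mean error of 1.3 kcal/mol. At the saddle point, in eight of ten of the card's reactions H9-C7 measures between 1.92 Å and 2.11 Å; the card's estimate is 1.98 Å, the calculated length 2.06 Å; in eight of ten of the card's reactions B9-H9 measures between 1.24 Å and 1.26 Å; the card's estimate is 1.25 Å, the calculated length 1.25 Å.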